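Which bonds have to be made and broken in `CC(=O)[N-:5]/[N+:9](C)=[N:3]/C.CC(=O)O[CH:2]=[CH2:4]>>CC(=O)O[C@H:2]1[N:5](C(C)=O)[N:9](C)[N:3](C)[CH2:4]1`? As drawn, from left to right, this step is a 1,3-dipolar cycloaddition of an azimine to an alkene. Read the labels with me: two bonds form, N3-C4 and N5-C2. What gives way to them? C4-C2 drops to a single bond, and N3-N9 drops to a single bond. Now look at what sits at each reacting atom. In the azimine `C/[N:3]=[N+:9](\C)[N-:5]C(C)=O`, N5 carries the formal negative charge and bears the acetyl group. N9, the middle nitrogen, carries the formal positive charge and bears a methyl group, and N3 bears the other methyl group. In the alkene `[CH2:4]=[CH:2]OC(C)=O`, C2 bears the acetoxy group and one hydrogen, while C4 is a methylene end. And what is new in the product `CC(=O)O[C@@H:2]1[CH2:4][N:3](C)[N:9](C)[N:5]1C(C)=O`? A ring runs through C2, N5, N9, N3 and C4, and the formal charges are gone. C2 now bears N5 beside its acetoxy group and hydrogen, and the methylene carbon C4 now bears N3.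

B3LYP-D3(BJ)/def2-SVP, gas phase, for energies, geometries and harmonic frequencies alike; in this class two molecules meet at the saddle point, and both barriers count from the separated molecules. Vibrations keep half a quantum each even at absolute zero: the zero-point energy; its change on the way to the saddle point goes into the barrier. This step's barrier is 6.1 kcal/mol in electronic energy and 7.8 kcal/mol with zero-point energy: a correction of +1.7 kcal/mol. Counted over 198 of the class's steps, the correction has a median of +1.6 kcal/mol; the middle four fifths reach from +1.2 kcal/mol to +2.0 kcal/mol; the step told here lies inside that range. To estimate a further step of this class, add 1.6 kcal/mol to its electronic barrier and expect to be within 0.4 kcal/mol, as for at least four in five counted steps. On this step the rule predicts 7.7 kcal/mol, the calculation finds 7.8 kcal/mol, 0.1 kcal/mol away, inside the margin. This step's electronic barrier is better taken from ωB97M-V/def2-TZVP, which on the same geometries gives 13.3 kcal/mol.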